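A: The forecaster looked at `C(C[N:1]1CC[C@@]2(OC)OC(=C(C#N)[C@H]([C@@H]2C1)c1ccc(cc1)Cl)N)C.C[CH2:9][Br:2]>>CCC[N@+:1]1([CH2:9]C)CC[C@@]2(OC)OC(N)=C(C#N)[C@@H](c3ccc(Cl)cc3)[C@@H]2C1.[Br-:2]` and thought of the lone pair on N1 attacking C9 from the rear, with bromide leaving in a single collinear displacement.

B: The step is a substitution of halide by a tertiary amine.

B: What sits at the two reacting centres?

A: N1 is a ring nitrogen that carries the propyl group. C9 is the methylene carbon of the bromoethane, bonded to Br2 and to a methyl group.

B: And the height of the barrier, from the structures alone?

A: The forecaster expected the separation of charge between two neutral molecules to be costly. It thought the groups around N1 and the methyl group on C9 should raise the barrier in comparison with a small amine and a methyl halide.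

B: Anything pulling the other way?

A: It reasoned that the large substrate could ease the separation of charge through its cyano group, amino group and aryl ring. It also expected bromide to be a good leaving group. Weak contacts around the departing bromide should lower the energy too. From that balance the forecaster guessed one value for the barrier.

B: And the two bonds that change?

A: The forecaster reasoned that separated charge was costly, so N1-C9 should be clearly formed at the transition state. It expected a stretched C9-Br2 with ionic character in the departing bromide.

B: Now the calculation. What stands behind its numbers?

A: Geometries and energies were produced by OrbMol v2, a neural network potential. Gas-phase electronic energy is meant, measured from the separate molecules, if nothing else is said.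

B: How high is the step?

A: The calculation gives a barrier of 26.8 kcal/mol. The blind guess of 21.0 kcal/mol for the barrier lies 5.8 kcal/mol under the calculated value. One starting conformer stands behind the barrier.

B: How far have the two bonds changed at the saddle point?

A: GFN2-xTB gave charges and Wiberg bond orders. The optimised structure shows an N1-C9 bond order of 0.37 at the saddle, beside a C9-Br2 bond order of 0.50.

B: And the lengths? Take N1-C9.

A: The computed structures give an N1-C9 separation of 1.52 Å in the path's last minimum. Next to it stands N1-C9 measuring 1.98 Å at the saddle point. The guess of 2.05 Å for N1-C9 is 0.07 Å longer than the calculated value.

B: And C9-Br2?

A: Its two values are C9-Br2 measuring 1.96 Å at the reactant end of the path and C9-Br2 measuring 2.57 Å in the transition state. The guess of 2.50 Å for C9-Br2 is 0.07 Å shorter than the calculated value. The potential imitates ωB97M-V with def2-TZVPD.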